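In `Clc1ccc(/[CH:9]=[S+:8]/[O-:4])cc1.[CH:1]#[CH:6]>>Clc1ccc([C@@H:9]2[S:8][O:4][CH:6]=[CH:1]2)cc1` two bonds have to be made: C9-C1 and O4-C6. The drawn structures show no bond that breaks outright, yet two bonds lose multiplicity: C9-S8 drops to a single bond, and C1-C6 drops to a double bond. O4-S8 is drawn as a single bond on both sides.

What does each molecule bring to these bonds? The molecule `[O-:4]/[S+:8]=[CH:9]/c1ccc(Cl)cc1` brings a chain of three atoms, C9, S8 and O4. C9 carries one hydrogen and the chlorophenyl ring, S8 bears a formal plus charge, and O4 bears a formal minus charge. The molecule `[CH:1]#[CH:6]` brings two carbons, C1 and C6, each with one hydrogen and joined by a triple bond. The two ends of the chain, C9 and O4, are the atoms that take up the new bonds. S8, in the middle of the chain, takes up none.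

What do the new bonds close? C9 binds C1 and O4 binds C6, so the chain and the alkyne carbons join into one ring. The product `Clc1ccc([C@H:9]2[CH:1]=[CH:6][O:4][S:8]2)cc1` has a five-membered ring, which runs C9, S8, O4, C6, C1 and back to C9. Sulfur and oxygen stand side by side in it, and the formal charges are gone. C6 and C1 are the two doubly bonded ring carbons, and C9 is now a stereocentre bearing hydrogen, the chlorophenyl ring, S8 and C1.

How do these atoms meet on the way? In the calculation all these changes belong to one step with one saddle point. At the transition state the reacting atoms form a ring of five atoms.

How high is that saddle point?

No structure was relaxed in a solvent: each number there rests on single points at the gas-phase geometries and is set against the gas phase; energies are electronic, at B3LYP-D3(BJ)/def2-SVP, the barrier counted from the complex of the two partners; 0.5 kcal/mol or less counts as about the same.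

The calculation gives the step a barrier of 17.5 kcal/mol in the gas phase.

For acetonitrile, the conductor-like model raises the barrier by 1.0 kcal/mol; SMD lowers it by 0.1 kcal/mol: the second counts as about the same as in the gas phase.

For toluene, the conductor-like model raises the barrier by 0.5 kcal/mol; SMD lowers it by 0.4 kcal/mol: both count as about the same as in the gas phase.

Between the two solvents in the conductor-like model the barrier differs by 0.5 kcal/mol, which counts as about the same.

The chlorine stands on the ring carbon across from the one that bears C9, outside the bonds that change.

By charge is meant the IAO charge.

The labelled atoms are C9, which bears the chlorophenyl ring, S8, O4 and the two alkyne carbons C1 and C6; at them C9-C1 and O4-C6 form, C9-S8 drops to a single bond and C1-C6 drops to a double bond.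

Signs aside, the labelled atoms bear 0.45 e less charge at the transition state than at the reactant end of the path.

Of every 100 steps computed alike whose labelled atoms bear over 0.10 e less charge, signs aside, at the transition state, acetonitrile in the conductor-like model lowers the barrier in 31, leaves it about the same in 36 and raises it in 33: this step is one of the 33 with the higher barrier; in SMD acetonitrile leaves this step's barrier about the same.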